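Take the groups at the reacting atoms, as you read them off the drawing: `[CH:7]#[N+:9][O-:4].CO[C:5]1=[CH:8]CCCC1=O>>CO[C@:5]12C(=O)CCC[C@H:8]1[O:4][N:9]=[CH:7]2`. The step drawn here, read from left to right, is a 1,3-dipolar cycloaddition of a nitrile oxide to an alkene. What is the left-hand molecule? It is a nitrile oxide with one hydrogen on C7: C7 has a triple bond to N9, which bears a formal plus charge, and N9 is bonded to O4, which bears a formal minus charge. And its partner? It is a six-membered ring holding a ketone group and the double bond C5-C8. C5 carries a methoxy group and stands next to the ketone carbon, while C8 carries one hydrogen and stands next to a ring methylene. What stands on the right? One molecule with two fused rings, where the six-membered ring shares C5-C8 with a new five-membered ring of C5, C7, N9, O4 and C8. Which bonds are new? C7-C5 forms at the carbon with the methoxy group, and O4-C8 forms at the carbon with the hydrogen. And which are gone? No bond breaks outright: C5-C8 drops to a single bond, and C7-N9, triple on the left, is double on the right. The formal charges on N9 and O4 are absent from the product, and the drawing gives C5 and C8 each a defined configuration. The comparison is of electronic energies in the gas phase; each reaction energy is taken between the separate, relaxed molecules of the two sides; both levels are run on one set of geometries, from B3LYP-D3(BJ)/def2-SVP. From B3LYP-D3(BJ)/def2-SVP to ωB97M-V/def2-TZVP this step's reaction energy goes from -34.1 kcal/mol to -41.4 kcal/mol: the reaction energy shifts by -7.3 kcal/mol. For this class (1,539 counted steps), shifts run from -9.6 kcal/mol to -5.8 kcal/mol in eight cases of ten, with a median of -7.2 kcal/mol; this step is among those counted and lies inside that span. For a further step in this class, the reaction energy at ωB97M-V/def2-TZVP is estimated as the one at B3LYP-D3(BJ)/def2-SVP less 7.2 kcal/mol, give or take 2.4 kcal/mol, as far as that span reaches from the median; such a margin covers the move from one level to the other and says nothing of the error left at the second. Worked on this step, -34.1 kcal/mol less 7.2 kcal/mol makes -41.3 kcal/mol, where ωB97M-V/def2-TZVP gives -41.4 kcal/mol; the difference, 0.1 kcal/mol, is inside the margin.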